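Which bonds have to be made and broken in `C[CH:7]=[N+:4]=[N-:3].C[C:6](C)=[N:5]CC#N>>C[C@@H:7]1[N:4]=[N:3][N:5](CC#N)[C:6]1(C)C`?

The bonds to make are C7-C6 and N3-N5, while C7-N4 drops to a single bond and C6-N5 drops to a single bond, with the atoms of each pair still joined. As drawn, from left to right, this step is a 1,3-dipolar cycloaddition of a diazo compound to an imine.

The left-hand molecule, `C[CH:7]=[N+:4]=[N-:3]`, is the diazo compound: a chain of C7, N4 and N3, with a formal positive charge on N4 and a formal negative charge on N3. C7 bears a methyl group and one hydrogen. Its partner, `C[C:6](C)=[N:5]CC#N`, is the imine, with its double bond between C6 and N5. C6 bears two methyl groups, and N5 bears a methylene group that carries the cyano group.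

On the right stands one molecule, `C[C@@H:7]1[N:4]=[N:3][N:5](CC#N)[C:6]1(C)C`, with a five-membered ring that runs C7, N4, N3, N5, C6 and back to C7. N4 and N3 are joined by a double bond in that ring, and both formal charges are gone. N5 now has three single bonds, to N3, C6 and the methylene group. C6 now has four single bonds, to C7, N5 and its two methyl groups. C7 is drawn as a stereocentre.

Each reaction energy is taken between the separate, relaxed molecules of the two sides; the comparison is of electronic energies in the gas phase; one set of geometries, optimised at B3LYP-D3(BJ)/def2-SVP, serves both levels. At M06-2X/def2-TZVP this step's reaction energy is -25.0 kcal/mol; at ωB97M-V/def2-TZVP it is -28.5 kcal/mol; the shift is -3.5 kcal/mol. Among the 68 steps counted for this class, the same change of level shifts the reaction energy by -3.7 kcal/mol in the median, by -4.2 kcal/mol to -2.9 kcal/mol in eight of ten; this step, one of those counted, lies inside that span. On a further step of the class, its reaction energy at M06-2X/def2-TZVP less 3.7 kcal/mol stands for the one at ωB97M-V/def2-TZVP, give or take 0.8 kcal/mol, as far as that span reaches from the median; the margin is on the shift between the two levels alone, not on how accurate either level is. Applied to this step, the rule turns -25.0 kcal/mol into -28.7 kcal/mol (less 3.7 kcal/mol); at ωB97M-V/def2-TZVP the calculation gives -28.5 kcal/mol, 0.2 kcal/mol away, inside the margin.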